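`[cH:3]1[cH:7][n:9][n:6][cH:10][n:4]1.C/[CH:8]=[CH:5]/C`

I start with what is drawn. C10 has a nitrogen on each side, N4 and N6. C7 has N9 on one side and C3 on the other. The ring has six atoms, three of them nitrogen. Each alkene carbon, C5 and C8, carries one methyl group. Written out, the reaction is `[cH:3]1[cH:7][n:9][n:6][cH:10][n:4]1.C/[CH:8]=[CH:5]/C>>C[C@@H:8]1[C@@H:7]2[CH:3]=[N:4][C@@H:10]([N:6]=[N:9]2)[C@H:5]1C`. As drawn, from left to right, this step is a Diels-Alder reaction of an azine with an alkene or allene.

I commit to the bonds first. C7-C8 forms. C10-C5 forms. C8-C5 drops to a single bond. N9-N6 rises to a double bond. C3-N4 rises to a double bond.

Now the forecaster's reasoning, from the structures alone. The forecaster reasoned that the ring was strongly electron-poor and that the alkene would donate into its empty orbital. The forecaster thought the two methyl groups would help the alkene donate, and it judged the match reasonable but not strong. The forecaster reasoned that the ring had to give up its own stabilization, and it thought the barrier would have to pay for that loss. The forecaster reasoned, mistakenly, that C10 was the most electrophilic ring site because two nitrogens flanked it; in this ring that site is the carbon labelled C3. On the forecaster's premise, C5 should reach C10 first, and C7-C8 should lag. The forecaster reasoned that the ring had to pucker as bonding began, and it expected a central transition state. It expected one transition state and no intermediate, with both bonds growing in a single stage.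

Now I follow the path. What follows is electronic energy at B3LYP-D3(BJ)/def2-SVP in the gas phase, with each barrier counted from the complex of the two partners, wherever nothing else is named. The bond orders are of Wiberg's kind, in the IAO basis and the charges are IAO charges.

The bonds I watch are C7-C8 and C10-C5. 26% into the stretch of the path in which the bonds change, the electronic energy at B3LYP-D3(BJ)/def2-SVP in the gas phase stands at 17.2 kcal/mol above the complex of the two partners; C7-C8 is 2.42 Å long (bond order 0.14), C10-C5 is 2.39 Å long (0.15).

Where does the transition state lie? The transition state lies at 53% of the stretch of the path in which the bonds change. The blind forecast that the transition state would be central holds: early or late is judged here by the bond orders: on average the two forming bonds have come 42% of their way at the transition state (early under 40%, late over 60%), which makes it central; the place on the way, in per cent of the stretch, is a second measure.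

How high is the climb? I take a barrier that comes to 24.8 kcal/mol in electronic energy above the complex of the two partners at ωB97M-V/def2-TZVP//B3LYP-D3(BJ)/def2-SVP in the gas phase. Beside it stands a barrier that comes to 22.9 kcal/mol in electronic energy above the complex of the two partners at B3LYP-D3(BJ)/def2-SVP in the gas phase. The blind forecast of 26.0 kcal/mol for the barrier in electronic energy above the complex of the two partners at B3LYP-D3(BJ)/def2-SVP in the gas phase was 3.1 kcal/mol too high.

Do C7-C8 and C10-C5 change together or one after the other? The blind forecast that C10-C5 would change before C7-C8 along the path does not hold: along the path C10-C5 and C7-C8 change together. I check the saddle point itself. At the transition state, C10-C5 and C7-C8 are about equally far along.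

How many stages does the path have? The blind forecast that the path would run in one stage holds: the path runs in one stage.

I look at C7-C8 and C10-C5 once more. 96% into the stretch of the path in which the bonds change, the electronic energy at B3LYP-D3(BJ)/def2-SVP in the gas phase stands at 1.2 kcal/mol below the complex of the two partners; C7-C8 is 1.71 Å long (bond order 0.86), C10-C5 is 1.68 Å long (0.87). The point at 96% of that stretch is not the path's end: its energy stands 7.7 kcal/mol above the minimum at the product end of the path. The calculation gives a reaction energy of -8.9 kcal/mol in electronic energy between the minima at the two ends of the path at B3LYP-D3(BJ)/def2-SVP in the gas phase. On the same geometries the more reliable ωB97M-V/def2-TZVP gives this step a reaction energy of -14.6 kcal/mol.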